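Student: In `C[SiH:9](C)[CH2:4]/[CH:1]=[CH:8]/c1cccc([N+](=O)[O-])c1>>C[SiH:9](C)[C@H:8](c1cccc([N+](=O)[O-])c1)[CH:1]=[CH2:4]`, what has to happen to the bonds, and what does the step cost?

Tutor: Start with the bonds. Si9-C8 forms and Si9-C4 breaks. In the same step, C4-C1 rises to a double bond and C1-C8 drops to a single bond: the reactant has its double bond between C1 and C8, and the product has it between C4 and C1. As drawn, from left to right, this step is a 1,3-silyl shift of an allylsilane.

Now look at what sits on the reacting atoms. Si9 carries two methyl groups and a hydrogen. C4 is a methylene carbon in the reactant, C1 bears one hydrogen, and C8 bears a hydrogen and a benzene ring with a nitro group meta to the chain. The three carbons C4, C1 and C8 form the path of the silicon, which sits on C4 in the reactant and on C8 in the product.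

That leaves several open questions. Does Si9-C4 break before Si9-C8 forms, or do the two changes share one event? If they share one, which bond has come further at the saddle point? What happens to the charge on the two end carbons? And how high is the barrier?

Take the first question. Along the path the bonds change in one stage.

For scale, take the bonds at the two ends of the path: the structures there have an Si9-C4 distance of 1.91 Å at the reactant end of the path and an Si9-C8 distance of 1.93 Å at the product end of the path. The optimised saddle point has 2.39 Å for Si9-C8 and 2.50 Å for Si9-C4 at the transition state.

Distances alone leave the progress of each bond open, and for that we need bond orders. Charges are IAO charges and bond orders are Wiberg bond orders in the IAO basis, at B3LYP-D3(BJ)/def2-SVP. The two silicon contacts carry an Si9-C8 bond order of 0.22 at the transition state and an Si9-C4 bond order of 0.18. Along the carbon chain, the same structure shows a C4-C1 bond order of 1.37 beside a C1-C8 bond order of 1.21.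

How far has each silicon bond come? Si9-C4 has made 82% of its change in bond order, while Si9-C8 has made 25% of its change in bond order. As for the sequence, along the path Si9-C8 lags behind Si9-C4.

Where between reactant and product does this structure lie? The saddle point is central, and the two forming and breaking bonds have made 53% of their change in bond order on average at the transition state.

What about the end carbons? C4 shows a charge of -0.51 e on C4 at the reactant end of the path and a charge of -0.41 e on C4 at the transition state. C8 shows a charge of -0.17 e on C8 at the reactant end of the path and a charge of -0.28 e on C8 at the transition state.

That brings us to your question about the cost. Energies are given in free energy (harmonic, 1 atm) at ωB97X-D/def2-SVP//B3LYP-D3(BJ)/def2-SVP in the gas phase, unless something else is named, and a barrier is counted from the reactant at its lowest located minimum. The calculation arrives at a barrier in free energy (harmonic, 1 atm) above the reactant at its lowest located minimum at ωB97X-D/def2-SVP//B3LYP-D3(BJ)/def2-SVP in the gas phase that comes to 50.2 kcal/mol.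

And where does the step end? The two sides differ by a reaction energy of 5.1 kcal/mol in free energy (harmonic, 1 atm) between the separate, relaxed molecules of the two sides at ωB97X-D/def2-SVP//B3LYP-D3(BJ)/def2-SVP in the gas phase.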